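`Cc1csc(-c2ccnc3c(C(=O)C(=O)N4C[CH2:1][N:4]([C:3]([c:5]5cccc[cH:2]5)=[O:6])[CH2:7][C@H]4C)c[nH]c23)c1`

A phenyl ring joins the carbonyl carbon C3 through C5, O6 sits on C3, and the other neighbour of C3 is N4 of a piperazine ring, which carries the ring methylene carbons C1 and C7. Here is the whole molecule: `Cc1csc(-c2ccnc3c(C(=O)C(=O)N4C[CH2:1][N:4]([C:3]([c:5]5cccc[cH:2]5)=[O:6])[CH2:7][C@H]4C)c[nH]c23)c1` The moving part is C3-N4. The motion is a rotation about the carbon-nitrogen bond of a tertiary amide. The ring carbon beside C7 carries a methyl group, and the far ring nitrogen carries an oxoacyl chain. OrbMol v2, a neural network potential, gave the structures and energies.

The forecaster began by reasoning that the barrier comes mainly from breaking the overlap between the N4 lone pair and the carbonyl. It then took the phenyl ring to sit twisted from the carbonyl plane and to compete with nitrogen by donating into C3, which weakens the partial double bond a little against a simple alkyl amide. It added that an isolated molecule loses the stabilisation a surrounding medium gives the polar form, pulling the barrier down further, while it mistakenly took the electron-poor oxoacyl group on the far ring nitrogen to strengthen the amide marginally by tugging on N4, though such a tug makes the lone pair less available and slightly weakens the amide. At the saddle point it pictured N4 pyramidalised, its lone pair roughly in the carbonyl plane, and C3-N4 stretched as the bond gives up its partial double bond. It judged the two ends nearly equal in energy, as C1 and C7 are both methylene groups. The one asymmetry it saw was the ring methyl beside C7, probably axial, which crowds the phenyl side when C7 lies there, leaving a very small gain when C7 moves next to the oxygen.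

The scale is gas-phase electronic energy, and a barrier counts from the starting form. The calculation finds a saddle point 13.8 kcal/mol above the start. Only one starting conformer was followed. On the barrier the forecaster said 14.0 kcal/mol, which is 0.2 kcal/mol too high. 0.6 kcal/mol parts the two ends, which count as level. The forecast of -0.2 kcal/mol for end minus start was 0.4 kcal/mol too high. In the starting form C1 stands on the side of O6, and in the final form C7 does. The torsion O6-C3-N4-C7 is about 175° in the starting form, 61° at the top of the barrier and about 0° in the final form, and the torsion angle O6-C3-N4-C1 goes from about -5° in the starting form to -66° at the top of the barrier and to about -160° in the final form. At the top of the barrier C1 and C7 straddle the carbonyl plane and lean toward O6. In the starting form C3-N4 is 1.36 Å, at the top of the barrier 1.44 Å, in the final form 1.36 Å. The forecast of 1.45 Å for the axis at the saddle point was 0.01 Å too long. The angle sum at N4 reads about 335° at the top of the barrier, against 360° in the starting form and 358° in the final form. The bond can also turn with the nitrogen pyramid inverted; that saddle point was not computed. C3-C5 turns as well on the way, and the twist about C3-C5 (zero when flat) goes from about 75° in the starting form to about 0° at the top of the barrier and to about 45° in the final form. C3-C5 is 1.50 Å in the starting form, 1.49 Å at the top of the barrier and 1.50 Å in the final form. The potential stands in for ωB97M-V/def2-TZVPD.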